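Read as drawn, the diene `Cl/[CH:9]=[CH:3]/[CH:1]=[CH2:2]` carries a chlorine atom on C9, one end of its four-carbon chain, while the other end, C2, is an unsubstituted methylene. In the partner `C=CC(=O)[CH:6]=[CH2:7]` the reacting double bond C6-C7 has the ketone carbonyl attached at C6, and C7 is a methylene end; a second vinyl group on the far side of the carbonyl takes no part. Two bonds form, C2-C6 and C9-C7, and they close the ring of `C=CC(=O)[C@@H]1CC=C[C@H](Cl)C1`. The reacting atoms form a ring of six atoms at the transition state, which is endo, with the diene s-cis.

How high is the barrier of this step, and what does that word stand for? One saddle point allows several correct values, depending on the kind of energy and on the starting point of the count. A convention comes before any value: barriers are counted from the separated molecules; unless something else is named they are given in electronic energy, in the gas phase, at ωB97M-V/def2-TZVP//B3LYP-D3(BJ)/def2-SVP.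

On these terms the calculation finds a barrier of 15.4 kcal/mol in electronic energy above the separated molecules at ωB97M-V/def2-TZVP//B3LYP-D3(BJ)/def2-SVP in the gas phase. What does each thermal term do to it? As for the vibrational ground state, going from electronic energy to electronic energy with zero-point energy at B3LYP-D3(BJ)/def2-SVP in the gas phase raises the barrier, counted from the separated molecules, by 1.9 kcal/mol. The enthalpy of activation is the difference in heat content between the transition state and the chosen reference, thermal energy of motion included. For this quantity, going from electronic energy to enthalpy at B3LYP-D3(BJ)/def2-SVP in the gas phase moves the barrier, counted from the separated molecules, by 1.0 kcal/mol, which counts as about the same. The step to free energy is another matter: going from electronic energy to free energy (harmonic, 1 atm) at B3LYP-D3(BJ)/def2-SVP in the gas phase raises the barrier, counted from the separated molecules, by 15.0 kcal/mol. With the low-frequency vibrations treated differently, the computed value is a barrier of 30.9 kcal/mol in free energy (low modes after Grimme, 1 atm) above the separated molecules at ωB97M-V/def2-TZVP//B3LYP-D3(BJ)/def2-SVP in the gas phase. A change of standard state leads to a barrier of 29.0 kcal/mol in free energy (low modes after Grimme, 1 M) above the separated molecules at ωB97M-V/def2-TZVP//B3LYP-D3(BJ)/def2-SVP in the gas phase.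

The second question is where the count begins. The two molecules form a complex ahead of the saddle point, and this complex is a starting point of its own. Taken from there, the same saddle point corresponds to a barrier of 17.5 kcal/mol in electronic energy above the complex of the two partners at ωB97M-V/def2-TZVP//B3LYP-D3(BJ)/def2-SVP in the gas phase. In free energy the optimised structures yield a barrier of 20.9 kcal/mol in free energy (low modes after Grimme, 1 atm) above the complex of the two partners at ωB97M-V/def2-TZVP//B3LYP-D3(BJ)/def2-SVP in the gas phase. How far apart do the two zeros lie at the level of the geometries? There, counted from the complex of the two partners the barrier in electronic energy at B3LYP-D3(BJ)/def2-SVP in the gas phase is 3.7 kcal/mol higher than counted from the separated molecules. The depth of the complex is no sharp number here: in a double-zeta basis close partners borrow each other's basis functions, and that lowers both the complex and the transition state by a few kcal/mol against the separated molecules.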